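How far along its path does the saddle point lie in `[CH:9]#[N+:5][NH-:8].C1CC1[C:7]#[CH:3]>>C1CC1[c:7]1[nH:8][n:5][cH:9][cH:3]1`, and does this step go with others of its kind?

Two bonds have to be made, C9-C3 and N8-C7, and none has to be broken outright. As drawn, from left to right, this step is a 1,3-dipolar cycloaddition of a nitrile imine to an alkyne.

Let us go through the structures slowly, one at a time. One partner is the nitrile imine `[CH:9]#[N+:5][NH-:8]`. It is a chain of three heavy atoms, running from C9 through N5 to N8. C9 carries one hydrogen and is joined to N5 by a triple bond. N5 bears the positive formal charge. N8 bears the negative formal charge and carries one hydrogen.

The other partner is the alkyne `C1CC1[C:7]#[CH:3]`. C3 is its terminal carbon and carries one hydrogen. C7 is the other carbon of the triple bond, and it carries a cyclopropyl group, a ring of three carbons attached to C7 through one of them.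

Now look at what stands on the reacting atoms. C9 and N8, the two ends of the chain, each bear one hydrogen and no other group. C3 also bears one hydrogen. The cyclopropyl group on C7 is the one group other than hydrogen on any reacting atom in this step.

Next, see how the ends pair up. C9, at the carbon end of the chain, is joined to C3, the carbon with the hydrogen. N8, at the nitrogen end, is joined to C7, the carbon with the cyclopropyl group. At the saddle point the reacting atoms C9, N5, N8, C7 and C3 form a ring of five atoms.

The product is `C1CC1[c:7]1[nH:8][n:5][cH:9][cH:3]1`, drawn with no formal charges. Its five-membered ring runs N8, N5, C9, C3, C7 and closes through the new bond from C7 to N8. The cyclopropyl group is still on C7, directly beside N8, and N8 still carries its hydrogen. C9 and C3 each keep their hydrogen, and N5 bears none.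

Inside that ring, C9-N5 and C3-C7 were triple bonds in the reactants. Written with alternating single and double bonds, each drops to a double bond. N5 and N8 remain joined to each other.

At B3LYP-D3(BJ)/def2-SVP in the gas phase: electronic energies, counted from the complex of the two partners; a bond's progress is the share made of its change in Wiberg bond order between the path's two ends. This step's barrier is 12.9 kcal/mol and its reaction energy -103.6 kcal/mol. The saddle point in numbers: C9-C3 2.29 Å (bond order 0.25) and N8-C7 2.48 Å (bond order 0.17). On the mean the two forming bonds have come 16% of their way at the saddle point; the 149 steps of its class computed alike show a median of 15%, eight of ten between 13% and 17%: this step lies at the upper edge of that span, within a point of its end. Up to a reaction energy of -107.9 kcal/mol, their median, these steps make up the more downhill half, with saddle points at a median of 14%; the other half at 16%: 2 points apart, the more downhill half the less far along, but step by step the tie is weak (a correlation of +0.44 between reaction energy and progress; under +0.50): in this class the two halves do not part clearly; this step is of the less downhill half. Three classes computed alike, in the order of their median reaction energies, each with that median and with the median of how far the bonds have come at its saddle points: this step's class, 149 steps: -107.9 kcal/mol, 15%; a transfer of two hydrogens from formic acid to a carbonyl group, drawn as one step, 66 steps: -17.7 kcal/mol, 42%; a 1,3-dipolar cycloaddition of nitrous oxide to an alkene, 71 steps: +0.9 kcal/mol, 42%. A next step of this step's class has 2 points to allow for around the class's median: eight of ten or more of its steps keep within that. At the more reliable ωB97M-V/def2-TZVP the median reaction energy for the 1,3-dipolar cycloaddition of nitrous oxide to an alkene would be about -5 kcal/mol in place of +0.9 kcal/mol, so over half of the steps counted for it are downhill, not uphill.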